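A: Start with what is drawn. In `C=[C:7]=[C:2](C)[C:4](C)(N)[OH:8]` the carbon C4 carries a methyl group, an amino group and the hydroxyl oxygen O8. Its neighbour C2 bears a methyl group and is one end of an allene. C7 is the middle carbon of that allene, with a methylene end beyond it.

B: And the product?

A: It is `C=[C:7]([OH:8])/[C:2](C)=[C:4](/C)N`. The hydroxyl group now stands on C7. C7-O8 forms and C4-O8 breaks. C7-C2 drops to a single bond, and C2-C4 rises to a double bond. The carbon skeleton stays as it was.

B: So the reacting atoms O8, C4, C2 and C7 make a ring of four atoms at the transition state. What would one expect from the structures alone?

A: A forecaster who saw only the structures reasoned from the amino group on C4. The forecaster argued that the nitrogen lone pair could support C4 as the oxygen leaves. It therefore expected C4-O8 to change before C7-O8.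

B: Did it expect an intermediate?

A: The forecaster thought that the departing hydroxyl group would never become free in the gas phase, so it expected one stage through one transition state. The forecaster judged that the product should lie below the reactant, and it guessed a central transition state. For the height, the forecaster reasoned that the four-membered geometry should be costly, but it expected the amino group and the loss of the allene to bring the cost down.

B: Then let us walk the path. Conventions before numbers, please.

A: Two of them: energies are given in electronic energy at B3LYP-D3(BJ)/def2-SVP in the gas phase, unless something else is named, and a barrier is counted from the minimum at the reactant end of the path. Also, bond orders are Wiberg bond orders in the IAO basis and charges are IAO charges.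

B: Where along the path does the top come, and where does the oxygen stand there?

A: Look at O8 between its two carbons: at 49% of the stretch of the path in which the bonds change the electronic energy at B3LYP-D3(BJ)/def2-SVP in the gas phase is 51.1 kcal/mol above the minimum at the reactant end of the path, with C7-O8 at 1.69 Å (bond order 0.57), C4-O8 at 1.79 Å (0.51).

B: On the location of that top?

A: The blind forecast that the transition state would be central holds: judged by how far the bond changes have come, the transition state is central.

B: Next I want to see the oxygen on the product side of the top.

A: Going on toward the product, at 74% of the stretch of the path in which the bonds change the electronic energy at B3LYP-D3(BJ)/def2-SVP in the gas phase is 41.7 kcal/mol above the minimum at the reactant end of the path, with C7-O8 at 1.48 Å (bond order 0.87), C4-O8 at 2.03 Å (0.20).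

B: Is there any pause on the way?

A: As to the shape of the path, the blind forecast that the path would run in one stage holds: along the path the bonds change in one stage.

B: And the sequence of the two bonds to oxygen?

A: The forecast that C4-O8 would change before C7-O8 along the path has the numbers leaning against it: the bond orders at the top put C7-O8 slightly ahead, though not by enough on every measure for a firm call.

B: That leaves the height of the climb.

A: The path's own top corresponds to a barrier in electronic energy above the minimum at the reactant end of the path at B3LYP-D3(BJ)/def2-SVP in the gas phase that comes to 51.1 kcal/mol. Single points on the same geometries yield a barrier in electronic energy above the minimum at the reactant end of the path at ωB97M-V/def2-TZVP//B3LYP-D3(BJ)/def2-SVP in the gas phase that comes to 54.5 kcal/mol.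

B: And set against the estimate made from the structures?

A: For the height, the blind forecast of 32.0 kcal/mol for the barrier in electronic energy above the minimum at the reactant end of the path at B3LYP-D3(BJ)/def2-SVP in the gas phase came out 19.1 kcal/mol too low.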